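Notes to self on the ring closure of `Cl[C:9]#[N+:4][O-:5]` with `CC(C)C(=O)[CH:8]=[CH2:3]`, giving `CC(C)C(=O)[C@H:8]1[C:9](Cl)=[N:4][O:5][CH2:3]1`.

Start with the bookkeeping of bonds. C9-C8 forms and O5-C3 forms. Nothing is broken outright. C9-N4 is drawn triple in the oxide and drops to a double bond in the product. C8-C3 is the vinyl double bond of the enone and drops to a single bond.

Who sits where: C9 carries the chlorine, N4 is the formally positive nitrogen, O5 the formally negative oxygen. On the other partner, C8 is the alkene carbon attached to the carbonyl group of the isopropyl ketone, and C3 is the terminal methylene end. So in this regiochemistry the chlorine-bearing carbon goes to the carbon next to the carbonyl, and the oxygen goes to the methylene end. The product ring runs C8, C9, N4, O5, C3, five atoms as drawn, and C8 ends up as a stereocentre bearing the acyl group. At the transition state the reacting atoms form a ring of five atoms, and the enone is s-trans.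

Questions to carry along the path. Where on the path does the transition state lie? How far have the two new bonds come there, and does either one have a lead? How high is the barrier? Does the path have any stage structure to it?

Conventions, so I do not mix things up later: by bond order is meant the Wiberg bond order in the IAO basis, by charge the IAO charge. Also, barriers are counted from the complex of the two partners; unless something else is named they are given in electronic energy, in the gas phase, at B3LYP-D3(BJ)/def2-SVP.

On the reactant side of the top, the things to look at are the two gaps across which the partners face each other. The calculation finds that at 26% of the stretch of the path in which the bonds change the electronic energy at B3LYP-D3(BJ)/def2-SVP in the gas phase is 8.7 kcal/mol above the complex of the two partners, with C9-C8 at 2.38 Å (bond order 0.16), O5-C3 at 2.37 Å (0.17).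

Next, the location of the top itself: the transition state lies at 32% of the stretch of the path in which the bonds change. In terms of character, judged by how far the bond changes have come, the transition state is early. For the two new bonds compared with each other, O5-C3 and C9-C8 are about equally far along at the transition state.

The height of the top comes out as a barrier of 9.1 kcal/mol in electronic energy above the complex of the two partners at B3LYP-D3(BJ)/def2-SVP in the gas phase. Right beside it stands a barrier of 12.0 kcal/mol in electronic energy above the complex of the two partners at ωB97M-V/def2-TZVP//B3LYP-D3(BJ)/def2-SVP in the gas phase.

As for the midpoints of the two bond changes, C9-C8 is half changed at 52% of the stretch of the path in which the bonds change, and O5-C3 is half changed at 54% of that stretch. On the question of stages, the path has a single stage.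

What remains is the product end, where the thing to check is how close the two contacts stand to ordinary ring bonds. There, at 96% of the stretch of the path in which the bonds change the electronic energy at B3LYP-D3(BJ)/def2-SVP in the gas phase is 33.9 kcal/mol below the complex of the two partners, with C9-C8 at 1.60 Å (bond order 0.92), O5-C3 at 1.62 Å (0.85).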